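`O=[c:6]1[o:9][n:2][c:8]([CH2:7]c2ccc(-c3ccccc3F)cc2)[o:4]1`

A methylene carbon, C7, sits on ring carbon C8 of `O=[c:6]1[o:9][n:2][c:8]([CH2:7]c2ccc(-c3ccccc3F)cc2)[o:4]1`, and C7 carries a para-disubstituted benzene ring whose other substituent is an ortho-fluorophenyl group. The step as drawn is `O=[c:6]1[o:9][n:2][c:8]([CH2:7]c2ccc(-c3ccccc3F)cc2)[o:4]1>>O=[C:6]=[O:9].Fc1ccccc1-c1ccc([CH2:7][N:2]=[C:8]=[O:4])cc1`.

The step drawn here, read from left to right, is a loss of carbon dioxide from a dioxazolone to an isocyanate (the Lossen type).

The reactant holds a five-membered ring of C6, O9, N2, C8 and O4. C6 is the ring carbonyl carbon: it bears an exocyclic oxygen and stands between the ring oxygens O9 and O4. C8 stands between O4 and the ring nitrogen N2, and C7 is its one substituent. N2 bears no substituent, and its two neighbours are O9 and C8. The fluorine and both benzene rings stand outside the bonds that change, at a remove from the reacting atoms, with C7 as the link between them and the five-membered ring.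

Three bonds break and one forms. N2-O9 breaks and C6-O4 breaks; these two bonds lie in the ring, and with both gone the ring is split into two fragments. C7-C8 breaks and C7-N2 forms, which moves the methylene carbon, with its aryl substituent, from carbon to nitrogen. O9-C6 rises to a double bond, and C8-O4 rises to a double bond. The new carbon dioxide consists of C6, O9 and the exocyclic oxygen, and in the isocyanate `[O:4]=[C:8]=[N:2][CH2:7]c1ccc(-c2ccccc2F)cc1` N2 now bears C7 and a cumulated chain to C8 and O4.

Counted from the reactant at its lowest located minimum: electronic energies, gas phase, geometries from B3LYP-D3(BJ)/def2-SVP throughout.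

37.6 kcal/mol at B3LYP/def2-SVP, 37.2 kcal/mol at B3LYP-D3(BJ)/def2-SVP: this step's barrier moves by -0.4 kcal/mol between the two.

In its class, 132 steps computed alike, the same change comes to -0.3 kcal/mol in the median and to between -0.5 kcal/mol and -0.1 kcal/mol in eight of ten: this step lies inside that span.

What to allow for on a next step of this class computed alike: 0.2 kcal/mol around the barrier at B3LYP/def2-SVP with the class's median added, as in eight of ten or more of these steps.

On this step itself 37.6 kcal/mol with the median added gives 37.3 kcal/mol, 0.1 kcal/mol from the 37.2 kcal/mol at B3LYP-D3(BJ)/def2-SVP: within that allowance.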